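In `C/[N:4]=[C:5](N)/[C:7](C)=[CH:2]/O>>C[N:4]1[C:5](N)=[C:7](C)[CH:2]1O` the bonds to make and remake are C2-N4, C7-C2, C5-C7 and C5-N4. A carbon-nitrogen bond forms, a carbon-carbon single bond becomes a double bond, a carbon-carbon double bond becomes a single bond and a carbon-nitrogen double bond becomes a single bond: this pattern the step shares with the other members of its class, steps that start from one molecule, all from a public data set, all recomputed at one level. The class takes in which changing bonds share an atom and leaves out all else in a structure; in size the members go up to 9 non-hydrogen atoms.

The starting molecule is an open chain with no ring anywhere in it. Its working part runs from N4 through C5 and C7 to C2. N4 is double-bonded to C5, C5 is singly bonded to C7, and C7 is double-bonded to C2. N4 carries a methyl group. C5 carries an amino group, C7 a second methyl group, and C2 a hydroxyl group and one hydrogen. N4 and C2, the two ends of that run, stand three bonds apart along the chain, and nothing from outside the molecule comes in: the job is to tie one end to the other. C2-N4 forms, C7-C2 drops to a single bond, C5-N4 drops to a single bond, and C5-C7 rises to a double bond. New in the product is a four-membered ring holding N4, C5, C7 and C2. N4 now bears three single bonds, to the methyl group, to C5 and to C2, and C2 is now a saturated carbon bearing N4, the hydroxyl group and hydrogen.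

Both barriers count from the minimum at the reactant end of the path, at B3LYP-D3(BJ)/def2-SVP in the gas phase, with geometries and harmonic frequencies of that level; in this class one molecule passes through the saddle point. Zero-point energy is what a molecule's vibrations keep at absolute zero; a barrier takes in its change from starting point to saddle point. In electronic energy the barrier is 36.7 kcal/mol, with zero-point energy 35.5 kcal/mol: this step's correction comes to -1.2 kcal/mol. Four in five of 212 counted steps of the class show a correction from -2.0 kcal/mol to -0.8 kcal/mol, median -1.3 kcal/mol; this step's correction lies inside that range. Taking 1.3 kcal/mol off the electronic barrier of each of these steps gave the one with zero-point energy to within 0.7 kcal/mol in at least four cases in five: the margin to keep. On this step the rule predicts 35.4 kcal/mol, the calculation finds 35.5 kcal/mol, 0.1 kcal/mol away, inside the margin.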